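In `[H]/N=[C:9]1\[C:5](=O)[NH:4][CH:1]1O>>[H]/[N:4]=[CH:1]/O.N=[C:9]=[C:5]=O`, a hydroxyl group and one hydrogen sit on C1, an imino group sits on C9, a carbonyl oxygen sits on C5, and N4 carries one hydrogen. This step is classed by the bonds that change in it: a carbon-carbon bond breaks, a carbon-nitrogen bond breaks, a carbon-carbon single bond becomes a double bond and a carbon-nitrogen single bond becomes a double bond; the other members are steps that start from one molecule, taken from two public data sets and computed anew, that share this pattern. The class takes in which changing bonds share an atom and leaves out all else in a structure; in size the members go up to 9 non-hydrogen atoms. The reactant `[H]/N=[C:9]1\[C:5](=O)[NH:4][CH:1]1O` is a four-membered lactam, with one nitrogen and three carbons in its ring and two double bonds pointing out of that ring, one from C5 to the carbonyl oxygen and one from C9 to the imino nitrogen. N4 is the amide nitrogen, bonded to the carbonyl carbon C5 and to C1, and C1 carries both a nitrogen and an oxygen. All three species are drawn neutral. Two ring bonds break, C1-C9 and N4-C5. They share no atom, so the ring is cut into two fragments of two ring atoms each. The fragment holding C1 and N4 is `[H]/[N:4]=[CH:1]/O`, formimidic acid, in which C1-N4 rises to a double bond and C1 bears the hydroxyl group and one hydrogen. The fragment holding C5 and C9 is `N=[C:9]=[C:5]=O`, an imino ketene, in which C5-C9 rises to a double bond. C9 now has double bonds on both sides, and so does C5. The two barriers told here count from the minimum at the reactant end of the path; in this class one molecule passes through the saddle point; all at B3LYP-D3(BJ)/def2-SVP, geometries and harmonic frequencies too, as an ideal gas at 298.15 K and 1 atm. The Gibbs free energy of activation is the electronic barrier plus the changes in zero-point energy and thermal enthalpy, plus the entropy term, which is minus the temperature times the change in entropy. In free energy the barrier of this step reads 59.6 kcal/mol, in electronic energy 63.9 kcal/mol: they differ by the correction, -4.3 kcal/mol. One molecule keeps its translation and nearly all its rotation: the entropy term alone comes to -1.3 kcal/mol. The class is counted over 77 steps: their median correction is -3.5 kcal/mol, and four in five of them fall between -4.7 kcal/mol and -2.2 kcal/mol; the step told here lies inside that range. The rule to carry over: electronic barrier less 3.5 kcal/mol gives the barrier in free energy, within 1.3 kcal/mol for at least four in five counted steps. On this step the rule predicts 60.4 kcal/mol, the calculation finds 59.6 kcal/mol, 0.8 kcal/mol away, inside the margin.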